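Two five-membered cyclic sulfones stand side by side in this case, `COC[C:3]1=[C:6](C)[CH2:9][S:7](=O)(=O)[CH2:8]1` and `CO[C:3]1=[C:6](C)[CH2:9][S:7](=O)(=O)[CH2:8]1`. In each drawn ring, S7 carries two oxygens and is bonded to the methylene carbons C8 and C9, while C3 and C6 are joined by the ring double bond and C6 bears a methyl group. The two molecules differ only on C3, which carries a methoxymethyl group in the one and a methoxy group in the other. In the methoxy member the oxygen is bonded to C3 itself; in the methoxymethyl member a saturated carbon stands between that oxygen and C3. The reaction is the loss of sulfur dioxide: C9-S7 and C8-S7 break, C9-C6 and C3-C8 rise to double bonds, and C6-C3 drops to a single bond. The varied group therefore stands on a reacting atom.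

From these structures the forecaster reasoned that the methoxy oxygen could feed a lone pair through C3 into the forming C3-C8 double bond. It reasoned that this push should also help C8-S7 to loosen. The forecaster expected that oxygen to stabilise the transition state more strongly than the reactant. The methoxymethyl group would act as a plain alkyl group, its oxygen insulated from the pi system. The forecaster concluded that the methoxy member would have the lower barrier, and that the gap would be of the size of a second-order conjugative effect.

Unless something else is named, an energy here is an electronic energy at ωB97M-V/def2-TZVP on geometries from B3LYP-D3(BJ)/def2-SVP in the gas phase, and a barrier is counted from the reactant at its lowest located minimum. The blind forecast that the methoxy member would have the lower barrier holds: the barrier in electronic energy above the reactant at its lowest located minimum at ωB97M-V/def2-TZVP//B3LYP-D3(BJ)/def2-SVP in the gas phase for the methoxy member, 31.4 kcal/mol, is lower than that for the methoxymethyl member, 36.1 kcal/mol. As for the size of the gap, the blind forecast of 1.5 kcal/mol for the gap by which the methoxy member would lie below the other, both barriers taken in electronic energy above the reactant at its lowest located minimum at ωB97M-V/def2-TZVP//B3LYP-D3(BJ)/def2-SVP in the gas phase, came out 3.2 kcal/mol too small. In the calculation, the barrier in electronic energy above the reactant at its lowest located minimum at ωB97M-V/def2-TZVP//B3LYP-D3(BJ)/def2-SVP in the gas phase of the methoxymethyl member lies 4.7 kcal/mol above that of the methoxy member. A second pair of barriers comes from the geometry calculations themselves, where the barrier in electronic energy above the reactant at its lowest located minimum at B3LYP-D3(BJ)/def2-SVP in the gas phase for the methoxymethyl member, 21.9 kcal/mol, is higher than that for the methoxy member, 17.9 kcal/mol.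

The group stands on C3, which is bonded to C8. The bond to ask about next is C8-S7. At the saddle point, C8-S7 at the transition state of the methoxy member, 2.08 Å, is shorter than that bond at the transition state of the methoxymethyl member, 2.41 Å. By these lengths, the forecaster's guess that the methoxy oxygen's push would help C8-S7 to loosen does not hold. On the other side of S7, C9 is bonded to C6, and there C9-S7 at the transition state of the methoxy member, 2.36 Å, is longer than that bond at the transition state of the methoxymethyl member, 2.20 Å. Read within each structure, C8-S7 at the transition state of the methoxy member, 2.08 Å, is shorter than C9-S7, 2.36 Å, and C8-S7 at the transition state of the methoxymethyl member, 2.41 Å, is longer than C9-S7, 2.20 Å.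

How far have the two breaking bonds come? By bond order is meant the Wiberg bond order in the IAO basis, at B3LYP-D3(BJ)/def2-SVP. On this count, the mean share of their change in bond order that the two breaking bonds have made at the transition state of the methoxy member, 46%, is smaller than that at the transition state of the methoxymethyl member, 55%. For the evenness of the change, the synchronicity at the transition state of the methoxy member, 0.78, is smaller than that at the transition state of the methoxymethyl member, 0.90. The transition state is central in both members. At the end of the step, the reaction energy in electronic energy between the separate, relaxed molecules of the two sides at ωB97M-V/def2-TZVP//B3LYP-D3(BJ)/def2-SVP in the gas phase for the methoxymethyl member, 19.8 kcal/mol, is higher than that for the methoxy member, 14.5 kcal/mol.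

Does the C9-S7 distance at the transition state go along with the barrier in this pair?

In this pair the lower barrier in electronic energy above the reactant at its lowest located minimum at ωB97M-V/def2-TZVP//B3LYP-D3(BJ)/def2-SVP in the gas phase goes with the longer C9-S7 distance at the transition state.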